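`C[Si-:9](C)[S@H+:2]Cc1ccc(Br)cc1`

You can start with what sits on the two reacting atoms, two methyl groups on Si9 and a bromobenzyl group on S2, in the reaction as drawn: `C[Si-:9](C)[S@H+:2]Cc1ccc(Br)cc1>>C[SiH:9](C)[S:2]Cc1ccc(Br)cc1`. The step drawn here, read from left to right, is a shift of a hydrogen from sulfur to silicon in the Lewis adduct of a silylene with a single thiol molecule, the second half of the insertion into the S-H bond, computed in the gas phase. What does the left-hand structure hold? It is a single molecule with a bond between Si9 and S2, a formal negative charge on Si9 and a formal positive charge on S2. How many partners does each atom have there? Si9 has three, the two methyl carbons and S2, and S2 has three as well: Si9, the methylene carbon of the benzyl group, and H2. Where does the benzyl group end? It ends in a six-membered benzene ring, with the methylene carbon on one ring carbon and bromine on the ring carbon opposite. Which bonds change? The S2-H2 bond breaks and the Si9-H2 bond forms, in the same step, as H2 passes from S2 to Si9. And the charges? The right-hand structure has none: it is a neutral silane, with four bonds at Si9 and two at S2. The zero of every barrier is the reactant at its lowest located minimum; the level is B3LYP-D3(BJ)/def2-SVP throughout, and the kind of energy is electronic; the structures are the gas-phase ones throughout, and a solvent model is laid on them in single-point calculations. From the gas phase to a conductor-like polarizable continuum model of acetonitrile this step's barrier goes from 11.7 kcal/mol to 14.7 kcal/mol: a change of +3.0 kcal/mol. In the class as counted, 141 steps, the same change of medium shifts the barrier by +3.7 kcal/mol in the median, and by +2.8 kcal/mol to +4.6 kcal/mol in eight of ten; this step, itself not counted, lies within that span. Should a further step of the class come up, the barrier in the gas phase plus 3.7 kcal/mol serves as the estimate of the one in the conductor-like model of acetonitrile, the margin being 0.9 kcal/mol, the span's greatest distance from the median; the margin speaks of the shift alone and leaves open whether the continuum model is right. On the present step 11.7 kcal/mol plus 3.7 kcal/mol comes out at 15.4 kcal/mol; computed in the conductor-like model of acetonitrile, the barrier is 14.7 kcal/mol; the two lie 0.7 kcal/mol apart, inside the margin; the barrier in the gas phase, left as it is, lies 3.0 kcal/mol from the value computed in the conductor-like model of acetonitrile.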